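How far along its path does the saddle point of this step lie, and does the step go with others of its kind?

Let us read slowly what the drawing puts on and beside the reacting atoms: `COc1ccc([C@H:6]2[CH:4]=[CH:3][CH2:10][CH:2]=[CH:7]2)cc1>>COc1ccc(-[c:6]2[cH:4][cH:3][cH:10][cH:2][cH:7]2)cc1.[H][H]`. The step drawn here, read from left to right, is a loss of dihydrogen from a cyclohexa-1,4-diene to an arene.

Look at C6 to begin with. It is a ring carbon with four single bonds: one to H6, one to an aryl ring, and one each to C4 and C7. That aryl ring carries a methoxy group para to its link with C6, and it is the one substituent on the diene ring. Now go to C10. It carries H10 and a second hydrogen, and its ring neighbours are C3 and C2. The carbons C4, C3, C2 and C7 each bear a single hydrogen and no other group. C4 and C3 share one drawn double bond, and C2 and C7 share the other. So each of the two carbons that give up a hydrogen has alkene carbons on both sides of it, and the aryl group stands on C6 alone.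

The drawn ring holds six carbons, and two of them are saturated. Walking round it from C6 you pass C4, C3, C10, C2 and C7 and come back to C6. Two carbons lie between C6 and C10 on either way round.

Now the change itself. Two bonds break, H6-C6 and C10-H10, and one new bond forms, H6-H10. The two hydrogens leave the ring as dihydrogen, `[H][H]`. No carbon-carbon bond of the ring breaks and none forms. The aryl group stays on C6, and the methoxy group stays on its own ring. The second hydrogen on C10 stays too, and C10 ends as a ring carbon with one hydrogen. Four ring bonds drawn single, C6-C4, C6-C7, C3-C10 and C10-C2, gain double-bond character. The two drawn double bonds, C4-C3 and C2-C7, become ring bonds of the arene. The other product, `COc1ccc(-c2ccccc2)cc1`, has two linked benzene rings, one of them with the methoxy group.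

At B3LYP-D3(BJ)/def2-SVP in the gas phase: electronic energies, counted from the minimum at the reactant end of the path; a bond's progress is the share made of its change in Wiberg bond order between the path's two ends. The step has a barrier of 44.9 kcal/mol and a reaction energy of -6.8 kcal/mol. At the saddle point H6-H10 measures 1.05 Å (bond order 0.40), H6-C6 measures 1.50 Å (bond order 0.46) and C10-H10 measures 1.46 Å (bond order 0.49). At the saddle point the three forming and breaking bonds have come 46% of their way on the mean; its class, 45 steps computed alike, has a median of 47%, with eight of ten from 46% to 48%: this step lies at the lower edge of that span, within a point of its end. Cut in two at their median reaction energy, -3.4 kcal/mol, these steps part so: the more downhill half has its saddle points at a median of 46%, the other half at 48%: in this class the bonds have come less far at the saddle points of the more downhill steps; this step is of the more downhill half. Three classes, computed alike and ordered by their median reaction energies, each with that median and, behind it, the median of how far the bonds have come at its saddle points: 405 steps of the kind a 1,3-dipolar cycloaddition of a sulfine (a thiocarbonyl oxide) to an alkyne: -57.5 kcal/mol, 30%; 90 steps of the kind a [3,3]-sigmatropic rearrangement of an allylic imidate to an amide (the Overman type): -19.1 kcal/mol, 45%; this step's own class, 45 steps: -3.4 kcal/mol, 47%. Within one point of the median of this step's class: there lie eight of ten or more of its steps, and so much a next step of the class has to allow for; less far the more downhill that next step is. At the more reliable ωB97M-V/def2-TZVP the median reaction energy for the 1,3-dipolar cycloaddition of a sulfine to an alkyne would be about -50 kcal/mol in place of -57.5 kcal/mol.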